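Cyanomethyl azide, `N#CC[N:5]=[N+:1]=[N-:9]`, carries its cyano-bearing methylene group on N5, with N1 in the middle of the chain and N9 at the terminal position, bearing no further group. The alkyne `c1cc([C:2]#[CH:6])co1` has a furyl ring on C2 and a lone hydrogen on C6. Each end of the azide must bond to one end of the triple bond, and the five atoms N5, N1, N9, C2 and C6 then make up a triazole ring. The alkyne can enter this ring in two ways. On the substituted carbon at terminal nitrogen path, `N#CC[N:5]=[N+:1]=[N-:9].c1cc([C:2]#[CH:6])co1>>N#CC[n:5]1[n:1][n:9][c:2](-c2ccoc2)[cH:6]1`, N5-C6 and N9-C2 form. Its product, `N#CC[n:5]1[cH:6][c:2](-c2ccoc2)[n:9][n:1]1`, has C6 between N5 and C2, and the furyl ring stands apart from the cyanomethyl group. On the substituted carbon at substituted nitrogen path, `N#CC[N:5]=[N+:1]=[N-:9].c1cc([C:2]#[CH:6])co1>>N#CC[n:5]1[n:1][n:9][cH:6][c:2]1-c1ccoc1`, N5-C2 and N9-C6 form. Its product, `N#CC[n:5]1[n:1][n:9][cH:6][c:2]1-c1ccoc1`, has the furyl ring and the cyanomethyl group on the neighbouring ring atoms C2 and N5.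

The forecaster reasoned that the furyl ring and the cyanomethyl group would come to the same edge of the forming ring on the substituted carbon at substituted nitrogen path, and it expected some repulsion there. The forecaster mistakenly thought that the cyano group would make N5 the more electrophilic end of the azide, whose electrophilic end is in fact the terminal nitrogen, N9. It reasoned that the furyl ring would push density onto C6 and, following its mistaken view of the azide, that the polarization of the alkyne would leave C2 the better acceptor for N9. The forecaster expected that the substituted carbon at terminal nitrogen path would have the lower barrier. It expected the two barriers to lie close together because it judged the polarization of the alkyne to be weak.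

Unless the sentence names something else, read every energy as electronic energy at ωB97M-V/def2-TZVP on geometries from B3LYP-D3(BJ)/def2-SVP in the gas phase and every barrier as measured from the separated molecules. As to the order of the two barriers, the blind forecast that the substituted carbon at terminal nitrogen path would have the lower barrier does not hold: the barrier in electronic energy above the separated molecules at ωB97M-V/def2-TZVP//B3LYP-D3(BJ)/def2-SVP in the gas phase on the substituted carbon at terminal nitrogen path, 19.1 kcal/mol, is higher than that on the substituted carbon at substituted nitrogen path, 18.0 kcal/mol. The blind forecast of 1.2 kcal/mol for the gap by which the substituted carbon at terminal nitrogen path would lie below the other, both barriers taken in electronic energy above the separated molecules at ωB97M-V/def2-TZVP//B3LYP-D3(BJ)/def2-SVP in the gas phase, came out 2.3 kcal/mol too large.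

In the calculation, the barrier in electronic energy above the separated molecules at ωB97M-V/def2-TZVP//B3LYP-D3(BJ)/def2-SVP in the gas phase of the substituted carbon at terminal nitrogen path lies 1.1 kcal/mol above that of the substituted carbon at substituted nitrogen path. By this measure, the substituted carbon at substituted nitrogen path is favoured over the substituted carbon at terminal nitrogen path, of the paths computed. Beyond the saddle points lie the two triazoles, and the reaction energy in electronic energy between the separate, relaxed molecules of the two sides at ωB97M-V/def2-TZVP//B3LYP-D3(BJ)/def2-SVP in the gas phase on the substituted carbon at substituted nitrogen path, -73.8 kcal/mol, and that on the substituted carbon at terminal nitrogen path, -73.7 kcal/mol, are about the same.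

The transition states themselves remain to be examined. The bond orders are of Wiberg's kind, in the IAO basis and the charges are IAO charges, at B3LYP-D3(BJ)/def2-SVP. The transition state is early in both paths, and the two paths are about the same in the mean share of their change in bond order that the two forming bonds have made, the charge on N5 and the charge on N9, all at the transition state. A further question is how evenly the two new bonds form on each path. N5-C6 and N9-C2 are about equally far along at the transition state of the substituted carbon at terminal nitrogen path. Across the fork, the synchronicity at the transition state of the substituted carbon at terminal nitrogen path, 0.98, is larger than that at the transition state of the substituted carbon at substituted nitrogen path, 0.89.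

The alkyne carbons carry C6 with a charge of -0.19 e at the transition state of the substituted carbon at terminal nitrogen path and C2 with a charge of -0.04 e. The other saddle point has C6 with a charge of -0.21 e at the transition state of the substituted carbon at substituted nitrogen path and C2 with a charge of 0.00 e.

The calculation also has a barrier of 13.2 kcal/mol in electronic energy above the separated molecules at B3LYP-D3(BJ)/def2-SVP in the gas phase on the substituted carbon at terminal nitrogen path. Beside it stands a barrier of 12.2 kcal/mol in electronic energy above the separated molecules at B3LYP-D3(BJ)/def2-SVP in the gas phase on the substituted carbon at substituted nitrogen path.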